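Which bonds have to change in `C[C:3]1=[CH:5][C@@H:4](c2ccncc2)[O:1]1>>C[C:3](/[CH:5]=[CH:4]/c1ccncc1)=[O:1]`? O1-C4 breaks, and it is the one bond lost outright. O1-C3 rises to a double bond, C5-C4 rises to a double bond, and C3-C5 drops to a single bond. Nothing forms between atoms that were apart: the three other bonds are already there in the reactant and change their order.

The reactant is a four-membered ring of O1, C3, C5 and C4, with a methyl group on C3 and a hydrogen and a pyridine ring on C4. The product is an open chain: a methyl ketone at C3, joined through C5 to C4, which carries the pyridine ring, with the C5-C4 double bond drawn trans. The step drawn here, read from left to right, is a four-electron ring opening of a 2H-oxete.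

How high is the saddle point between these two structures, and where does the product lie relative to the reactant? The saddle point and the minima on both sides were optimised at B3LYP-D3(BJ)/def2-SVP, and each further level below is a single point on those geometries. Energies are given in electronic energy at B3LYP-D3(BJ)/def2-SVP in the gas phase, unless something else is named, and a barrier is counted from the reactant at its lowest located minimum. The calculation finds a 19.9 kcal/mol barrier in electronic energy above the reactant at its lowest located minimum at B3LYP-D3(BJ)/def2-SVP in the gas phase. For the two ends of the step it yields a reaction energy in electronic energy between the separate, relaxed molecules of the two sides at B3LYP-D3(BJ)/def2-SVP in the gas phase that comes to -30.8 kcal/mol.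

What does the barrier come to when the dispersion term is left out? Computed that way, the step carries a 20.0 kcal/mol barrier in electronic energy above the reactant at its lowest located minimum at B3LYP/def2-SVP//B3LYP-D3(BJ)/def2-SVP in the gas phase. The two ends then stand apart by a reaction energy in electronic energy between the separate, relaxed molecules of the two sides at B3LYP/def2-SVP//B3LYP-D3(BJ)/def2-SVP in the gas phase that comes to -30.7 kcal/mol. At B3LYP-D3(BJ)/def2-SVP, in electronic energy, the D3(BJ) dispersion term moves the barrier, counted from the reactant at its lowest located minimum, by 0.1 kcal/mol, which counts as about the same.

Now keep the dispersion term and change the basis set alone: what is the barrier then? The step carries a 17.6 kcal/mol barrier in electronic energy above the reactant at its lowest located minimum at B3LYP-D3(BJ)/def2-TZVP//B3LYP-D3(BJ)/def2-SVP in the gas phase. Its two ends stand apart by a reaction energy in electronic energy between the separate, relaxed molecules of the two sides at B3LYP-D3(BJ)/def2-TZVP//B3LYP-D3(BJ)/def2-SVP in the gas phase that comes to -31.7 kcal/mol. Set against B3LYP-D3(BJ)/def2-SVP, B3LYP-D3(BJ)/def2-TZVP//B3LYP-D3(BJ)/def2-SVP lowers the barrier, counted from the reactant at its lowest located minimum, by 2.3 kcal/mol, both in electronic energy in the gas phase.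

What happens with another functional and another basis set at once? On the same structures the calculation returns a 27.3 kcal/mol barrier in electronic energy above the reactant at its lowest located minimum at M06-2X/6-31G(d)//B3LYP-D3(BJ)/def2-SVP in the gas phase. Beside it stands a reaction energy in electronic energy between the separate, relaxed molecules of the two sides at M06-2X/6-31G(d)//B3LYP-D3(BJ)/def2-SVP in the gas phase that comes to -26.1 kcal/mol. Set against B3LYP-D3(BJ)/def2-SVP, M06-2X/6-31G(d)//B3LYP-D3(BJ)/def2-SVP raises the barrier, counted from the reactant at its lowest located minimum, by 7.4 kcal/mol, both in electronic energy in the gas phase.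

Two levels remain, and they share one functional and differ in basis set. What barrier belongs to each of them? The first returns a 23.2 kcal/mol barrier in electronic energy above the reactant at its lowest located minimum at ωB97X-D/6-311+G(d,p)//B3LYP-D3(BJ)/def2-SVP in the gas phase. Beside it stands a reaction energy in electronic energy between the separate, relaxed molecules of the two sides at ωB97X-D/6-311+G(d,p)//B3LYP-D3(BJ)/def2-SVP in the gas phase that comes to -27.5 kcal/mol. Set against B3LYP-D3(BJ)/def2-SVP, ωB97X-D/6-311+G(d,p)//B3LYP-D3(BJ)/def2-SVP raises the barrier, counted from the reactant at its lowest located minimum, by 3.3 kcal/mol, both in electronic energy in the gas phase. The second returns a 23.6 kcal/mol barrier in electronic energy above the reactant at its lowest located minimum at ωB97X-D/def2-TZVP//B3LYP-D3(BJ)/def2-SVP in the gas phase. Beside it stands a reaction energy in electronic energy between the separate, relaxed molecules of the two sides at ωB97X-D/def2-TZVP//B3LYP-D3(BJ)/def2-SVP in the gas phase that comes to -27.0 kcal/mol. Set against B3LYP-D3(BJ)/def2-SVP, ωB97X-D/def2-TZVP//B3LYP-D3(BJ)/def2-SVP raises the barrier, counted from the reactant at its lowest located minimum, by 3.7 kcal/mol, both in electronic energy in the gas phase.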